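Which number is the barrier of this step, when the same saddle point can be quoted in so many ways?

Begin with the ring of six reacting atoms in `C1CO[B:5]([CH2:7][C:8]#[CH:4])O1.[CH2:6]=[O:1]>>C1CO[B:5]([O:1][CH2:6][CH:4]=[C:8]=[CH2:7])O1`: B5, C7, C8, C4, C6 and O1. Walk round that ring once. C4-C6 forms and B5-O1 forms, while C7-B5 breaks. O1-C6 drops to a single bond, C8-C7 rises to a double bond, and C4-C8 goes from the triple bond as drawn to a double bond. Boron leaves carbon for oxygen, and the three carbons C4, C8 and C7 end up joined by two double bonds.

As drawn, from left to right, this step is a propargylboration of an aldehyde, in which the far end of the triple bond takes the carbonyl carbon over a ring of six.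

One saddle point lies between these two sides. How high is it above the starting materials? How does that height read in each kind of energy? And from which point on the path does the count begin?

To give every number a common footing, energies are given in electronic energy at ωB97M-V/def2-TZVP//B3LYP-D3(BJ)/def2-SVP in the gas phase, unless something else is named, and a barrier is counted from the separated molecules. On that footing the calculation gives a barrier of 3.1 kcal/mol in electronic energy above the separated molecules at ωB97M-V/def2-TZVP//B3LYP-D3(BJ)/def2-SVP in the gas phase. The next rung of the ladder is a barrier of 5.4 kcal/mol in electronic energy with zero-point energy above the separated molecules at ωB97M-V/def2-TZVP//B3LYP-D3(BJ)/def2-SVP in the gas phase. Enthalpy comes after it, with a barrier of 3.7 kcal/mol in enthalpy above the separated molecules at ωB97M-V/def2-TZVP//B3LYP-D3(BJ)/def2-SVP in the gas phase.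

The next quantity is the one that enters the rate of a step: what it costs to reach the saddle point at fixed temperature and pressure, with heat and the motions of the molecules counted in. For this saddle point it comes out as a barrier of 19.2 kcal/mol in free energy (harmonic, 1 atm) above the separated molecules at ωB97M-V/def2-TZVP//B3LYP-D3(BJ)/def2-SVP in the gas phase. Treating the low modes differently brings a barrier of 18.2 kcal/mol in free energy (low modes after Grimme, 1 atm) above the separated molecules at ωB97M-V/def2-TZVP//B3LYP-D3(BJ)/def2-SVP in the gas phase. The standard state is the last choice on the ladder. The harmonic treatment then has a barrier of 17.3 kcal/mol in free energy (harmonic, 1 M) above the separated molecules at ωB97M-V/def2-TZVP//B3LYP-D3(BJ)/def2-SVP in the gas phase. The other treatment of the low modes has a barrier of 16.3 kcal/mol in free energy (low modes after Grimme, 1 M) above the separated molecules at ωB97M-V/def2-TZVP//B3LYP-D3(BJ)/def2-SVP in the gas phase.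

Until now the count began at the separated molecules. The two partners also form a complex, and that minimum at the reactant end of the path is a starting point of its own. Counted from there, the step has a barrier of 10.0 kcal/mol in electronic energy above the complex of the two partners at ωB97M-V/def2-TZVP//B3LYP-D3(BJ)/def2-SVP in the gas phase. The free energy from the same minimum is a barrier of 14.7 kcal/mol in free energy (harmonic, 1 atm) above the complex of the two partners at ωB97M-V/def2-TZVP//B3LYP-D3(BJ)/def2-SVP in the gas phase. Moving to the other standard state brings a barrier of 14.7 kcal/mol in free energy (harmonic, 1 M) above the complex of the two partners at ωB97M-V/def2-TZVP//B3LYP-D3(BJ)/def2-SVP in the gas phase.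

How far apart do the two zeros lie? Counted from the complex of the two partners the barrier in electronic energy at B3LYP-D3(BJ)/def2-SVP in the gas phase is 9.2 kcal/mol higher than counted from the separated molecules. One caution: in a basis of this size each partner borrows the other's basis functions once the two are close, which lowers the complex and the transition state by a few kcal/mol against the separated molecules (basis-set superposition).

Where does the step lead? The step has a reaction energy in electronic energy between the minima at the two ends of the path at ωB97M-V/def2-TZVP//B3LYP-D3(BJ)/def2-SVP in the gas phase that comes to -39.9 kcal/mol. It also has a reaction energy in electronic energy between the minima at the two ends of the path at B3LYP-D3(BJ)/def2-SVP in the gas phase that comes to -41.9 kcal/mol.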